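Question: for the rearrangement `NC[C:4](C[CH:7]=[O:1])([OH:2])[CH2:9]O>>NC[C:4](C[CH:7]([OH:1])[CH2:9]O)=[O:2]`, what would one forecast from the structures alone for the barrier, for the two bonds to H2 and for the position of the transition state, and what does the calculation find?

On seeing the structures, the forecaster thought of a fragmentation and a re-addition pressed into a single event. In the reactant `NC[C:4]([OH:2])([CH2:9]O)C[CH:7]=[O:1]` the carbon C4 carries a hydroxyl group, an aminomethyl group and the hydroxymethyl carbon C9, and a methylene group links C4 to the aldehyde carbon C7. In the product `NC[C:4](=[O:2])C[CH:7]([OH:1])[CH2:9]O` C9 is attached to C7. C9-C4 breaks and C7-C9 forms, while O2-H2 breaks and O1-H2 forms. In the drawn structures C4-O2 rises to a double bond and C7-O1 drops to a single bond. The atoms C4, C9, C7, O1, H2 and O2 close a ring of six at the transition state.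

The forecaster reasoned that moving a carbon between two carbons that are not neighbours should be demanding. It pictured C9 with weak partial bonds to both C4 and C7. The forecaster argued that the aldehyde carbon would have to pyramidalise while the alcohol carbon flattens. It thought that the passing of the proton between the two oxygens would help, but that the lack of any outside acid or base should leave the cost in place. In the forecaster's view the aminomethyl group would be a spectator, and the hydroxyl group on C9 was expected to lend the migrating fragment only slight support. A high barrier was therefore expected.

The forecaster judged that the exchange of a tertiary alcohol and an aldehyde for a ketone and a secondary alcohol should be close to thermoneutral, so the transition state was expected to be central. It reasoned that the proton would travel ahead of the heavy atoms. H2 was therefore expected to sit closer to the receiving O1 than to the donor O2 at the saddle point.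

Now the calculation, beginning with the geometry of the proton transfer. The optimised reactant has O2-H2 at 0.97 Å at the reactant end of the path. At the saddle point the donor bond appears as O2-H2 at 1.09 Å at the transition state. On this length, the forecast of 1.28 Å for O2-H2 came out 0.19 Å too long. The receiving side shows O1-H2 at 1.40 Å. The forecast of 1.15 Å for O1-H2 came out 0.25 Å too short. The two carbon-carbon contacts of the migrating C9 come out as C9-C4 at 2.30 Å and C7-C9 at 2.14 Å. The saddle point carries a single imaginary frequency of 750i cm-1, and in that mode O1-H2 makes up 58% of the stretching of the four forming and breaking bonds in the imaginary mode.

The next thing to ask is how high the saddle point lies. For the energies, the level is ωB97M-V/def2-TZVP//B3LYP-D3(BJ)/def2-SVP in the gas phase and the energies are given in electronic energy, unless something else is named; a barrier is counted from the minimum at the reactant end of the path. The climb comes out as a barrier of 69.0 kcal/mol in electronic energy above the minimum at the reactant end of the path at ωB97M-V/def2-TZVP//B3LYP-D3(BJ)/def2-SVP in the gas phase. As to its height, the blind forecast of 45.0 kcal/mol for the barrier in electronic energy above the minimum at the reactant end of the path at ωB97M-V/def2-TZVP//B3LYP-D3(BJ)/def2-SVP in the gas phase came out 24.0 kcal/mol too low. The two ends of the path are separated by a -2.1 kcal/mol reaction energy in electronic energy between the minima at the two ends of the path at ωB97M-V/def2-TZVP//B3LYP-D3(BJ)/def2-SVP in the gas phase.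

What remains is how far the bonds have come at the saddle point. A note on the quantities used: charges are IAO charges and bond orders are Wiberg bond orders in the IAO basis, at B3LYP-D3(BJ)/def2-SVP. For the carbon migration, C9-C4 stands at 69% of its change in bond order at the transition state, and C7-C9 stands at 42% of its change in bond order. For the proton, O2-H2 stands at 32% of its change in bond order, and O1-H2 stands at 31% of its change in bond order. The proton thus lags behind the carbon migration, so the forecast that it would travel ahead of the heavy atoms does not hold. Over the whole set, the four forming and breaking bonds have made 44% of their change in bond order on average. Regarding the position of the saddle point, the blind forecast that the transition state would be central holds: this is a central transition state.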